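How high is the barrier of the step `c1cccc2nc(-c3n(Cc4ccc(F)cc4)c(n[c:3]3[Cl:5])CCCC)[nH]c12.C1CCC[NH:8]1>>c1c2nc([nH]c2ccc1)-c1[c:3]([NH+:8]2CCCC2)nc(CCCC)n1Cc1ccc(cc1)F.[Cl-:5]`, and how does the figure depend on what is counted?

The substrate carries a five-membered ring with two nitrogens, with a butyl group on the carbon between them, a fluorobenzyl group on one nitrogen and a benzimidazolyl group on the carbon next to that nitrogen. The remaining ring carbon is C3. It bears Cl5, and its neighbours are the ring nitrogen without a substituent and the carbon with the benzimidazolyl group. In the pyrrolidine, N8 is the ring nitrogen and bears one hydrogen. The drawing shows an attack by a neutral amine on a chlorine-bearing heteroaryl carbon. Between the two sides, C3-N8 forms and C3-Cl5 breaks. In the products N8 bears a positive formal charge and keeps its hydrogen, and Cl5 stands as chloride.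

How high does the saddle point stand? How does that height change from one kind of energy to the next? Where does the step lead?

One convention applies: barriers start from the separate molecules, in gas-phase electronic energy, unless said otherwise. OrbMol v2 (a neural network potential) produced energies and structures. The calculation finds a 24.3 kcal/mol barrier above the isolated molecules, in electronic energy. One initial conformer stands behind the barrier.

The next kind of energy here is free energy. In the treatment of low modes after Grimme, the entropy of each vibration lies between that of a harmonic oscillator and that of a free rotor, the softer the vibration the closer to the rotor, while zero-point energy and enthalpy stay harmonic. Free energy (low modes treated after Grimme, 1 atm and 298 K) in place of electronic energy lifts the barrier from the separate molecules by 14.0 kcal/mol. The step then shows a 38.3 kcal/mol barrier above the isolated molecules, in free energy.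

From where is the barrier counted: from the separate molecules, or from the two partners in contact? The same saddle point carries a 34.7 kcal/mol barrier above the complex of both partners, in electronic energy. From the complex of the two partners the electronic barrier is 10.4 kcal/mol higher than from the separate molecules. The saddle point also carries a 35.1 kcal/mol barrier above the two partners' complex, in free energy.

This step shows a reaction energy that comes to -18.2 kcal/mol between the path's two minima, where the products lie together as an ion pair (counted from the reactants' complex, not from the separated molecules), in electronic energy. The potential aims to copy ωB97M-V with def2-TZVPD. A correction fitted to DFT on like steps lowered the energy of the saddle point by three tenths of a kcal/mol.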